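`C[C:11](O)=[O:12].N[C:10](N)=[NH:13]>>C[C@:11]1(O)[O:12][C:10](N)(N)[NH:13]1` is the first reaction and `C[CH:3]=O.[NH2+]=[C-:4][CH:6]=[C:2]=[NH:14]>>[H]/[N:14]=[C:2]([C:3](C)=O)\[CH:6]=[CH:4]\N` is the second reaction. They share no molecule, and each atom label belongs to one of them alone.

The first reaction takes in two molecules. `C[C:11](O)=[O:12]` is acetic acid: a methyl group and a hydroxyl group sit on the carbonyl carbon C11, which is double-bonded to O12. `N[C:10](N)=[NH:13]` is guanidine: the central carbon C10 bears two amino groups and is double-bonded to the imine nitrogen N13, which carries one hydrogen.

Two bonds form. C11-N13 forms between the carbonyl carbon and the imine nitrogen, and O12-C10 forms between the carbonyl oxygen and the guanidine carbon. The two double bonds give way in the same step: C11-O12 drops to a single bond, and C10-N13 drops to a single bond. Nothing is cut off from either molecule.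

At the saddle point the reacting atoms form a ring of four atoms. The product `C[C@:11]1(O)[O:12][C:10](N)(N)[NH:13]1` holds C11, O12, C10 and N13 in a closed loop of single bonds. C11 still bears its methyl and hydroxyl groups, C10 its two amino groups, N13 its one hydrogen. Each ring carbon now has four single bonds, and C11 is drawn as a stereocentre.

Nine bonds to hydrogen go in, four in the acid and five in guanidine. Every one of them is found again in the product, on the same atom.

The level is ωB97M-V/def2-TZVP on geometries from B3LYP-D3(BJ)/def2-SVP in the gas phase throughout; each barrier is counted from the separated molecules. Temperature 298.15 K; zero-point and thermal terms from a frequency calculation at B3LYP-D3(BJ)/def2-SVP. From electronic energy to free energy, the first reaction's barrier in kcal/mol reads 30.3 (electronic energy), 31.6 (zero-point energy added), 30.5 (enthalpy), 45.0 (free energy, harmonic, 1 atm), 43.0 (free energy, low modes after Grimme, 1 M).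

The second reaction also takes in two molecules. `C[CH:3]=O` is acetaldehyde: the carbonyl carbon C3 bears a methyl group, a double-bonded oxygen and the hydrogen H3. `[NH2+]=[C-:4][CH:6]=[C:2]=[NH:14]` is a chain of three carbons with a nitrogen at each end. C4 is drawn with a formal negative charge and is double-bonded to a nitrogen that carries two hydrogens and a formal positive charge. C6, in the middle, carries one hydrogen and is single-bonded to C4. C2 is double-bonded to C6 on one side and to N14 on the other, and N14 carries one hydrogen.

C3-H3 breaks and C4-H3 forms: the hydrogen leaves the aldehyde carbon and ends on the charged carbon of the chain. C3-C2 forms, which puts the acetyl group on C2. Inside the chain, C6-C4 rises to a double bond, and C2-C6 and the bond from C4 to its nitrogen each drop to a single bond.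

Five of the six named atoms, C4, H3, C3, C2 and C6, form a ring at the saddle point, and N14 stands outside it. The product `[H]/[N:14]=[C:2]([C:3](C)=O)\[CH:6]=[CH:4]\N` is an open chain. The formal charges are gone: C4 now bears an amino group and the former H3, and C2 bears the acetyl group while it stays double-bonded to N14 in the drawing.

Eight bonds to hydrogen go in, four in each molecule. Eight are drawn in the product too, and one of them sits on a new carbon.

The second reaction's barrier in kcal/mol: electronic energy 30.5; with zero-point energy 29.0; enthalpy 28.6; free energy (harmonic, 1 atm) 40.4; free energy (low modes after Grimme, 1 M) 38.9.

From 1 atm to 1 M both free-energy barriers fall by 1.9 kcal/mol at 298.15 K (RT ln 24.46): in each reaction two molecules become one saddle point. The low modes' treatment after Grimme moves the first reaction's barrier by -0.1 and the second's by +0.4 kcal/mol in the last step, apart from the standard state.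

Read off the drawings, in the second reaction a hydrogen is among the atoms whose bonds form or break, in the first reaction none is; both start from two molecules and end as one.

The drawings show further likenesses. In each reaction a two-carbon carbonyl compound with a methyl group meets a partner that bears several nitrogens, and in each the carbonyl carbon takes up a new bond. They show differences too. The first reaction ends in a ring, the second in an open chain. The first gives up its carbonyl double bond, the second keeps it. Guanidine is drawn without formal charges, the three-carbon chain with two. The new bonds of the first reaction run from carbon to nitrogen and from carbon to oxygen, those of the second from carbon to carbon and from carbon to hydrogen.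

For the ring closure of acid and guanidine and the hydrogen shift from the aldehyde, the two barriers, within 1.0 kcal/mol of each other in electronic energy, lie 4.1 kcal/mol apart in free energy (low modes after Grimme, 1 M), the first reaction's the higher.

The four-atom ring closure has company in the calculations: among the 346 reactions from two molecules with no hydrogen among the atoms whose bonds form or break, whose changing bonds close a ring of four, the zero-point step has a median of +1.3 and its first and last tenth at +0.5 and +2.3 kcal/mol: the first reaction's, +1.3 kcal/mol, lies between these two tenths. Where H3 goes from C3 to C4, -1.5 kcal/mol is the second reaction's zero-point step; the 275 reactions from two molecules, where a hydrogen goes from carbon to carbon, have a median of -0.4, with the first tenth at -1.3 and the last at +0.4 kcal/mol: it lies below the first.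

Side by side, adding zero-point energy moves the second reaction's barrier by -1.5 and the first reaction's by +1.3 kcal/mol: the second reaction's step is the lower by 2.8 kcal/mol. In the computed spectra, above 2,500 cm-1 the first reaction has nine modes in the two separate molecules and nine at the saddle point, the second eight and seven; in both the first count equals the number of bonds to hydrogen atoms. Split by the same mark, of the two zero-point steps the modes above 2,500 cm-1 give -0.3 in the first reaction and -3.7 kcal/mol in the second, 3.4 kcal/mol apart, the lower in the second reaction; all other modes together give +1.6 in the first and +2.2 kcal/mol in the second. As in 72 of 100 pairs of this kind, the reaction with a hydrogen among the atoms whose bonds form or break has the lower zero-point step. The modes above 2,500 cm-1 are the stretches of the bonds to hydrogen; in the second reaction the one such bond that breaks has no stretch of that kind at the saddle point: it has become the motion over the barrier, which carries no zero-point energy: so the second reaction's barrier with zero-point energy falls.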